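`[CH:2]#[N+:9][O-:7].CC(C)(C)/[CH:1]=[CH:6]/[N+](=O)[O-]>>CC(C)(C)[C@@H:1]1[CH:2]=[N:9][O:7][C@H:6]1[N+](=O)[O-]`

`[CH:2]#[N+:9][O-:7].CC/[CH:1]=[CH:6]/[N+](=O)[O-]>>CC[C@H:1]1[CH:2]=[N:9][O:7][C@@H:6]1[N+](=O)[O-]`

As drawn, from left to right, either reaction is a 1,3-dipolar cycloaddition of a nitrile oxide to an alkene.

What stays the same in the tert-butyl member and the ethyl member is the nitrile oxide: a hydrogen on C2, then N9 and O7 in a row, with the positive charge drawn on N9 and the negative charge on O7. Also the same is C6 of the alkene, which carries a nitro group and one hydrogen. Its partner in the double bond, C1, carries one hydrogen and one alkyl group. Two bonds form in each reaction: C2-C1 and O7-C6. No bond breaks as drawn. The triple bond C2-N9 drops to a double bond, and the double bond C1-C6 drops to a single bond.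

The one group that is changed is the alkyl group on C1: tert-butyl in the tert-butyl member, ethyl in the ethyl member. It sits directly on a reacting atom, the carbon that takes the new bond to C2, and next to C6, the carbon that takes the new bond to O7. Each product is a ring of five atoms, an isoxazoline, running C1, C2, N9, O7, C6 and back to C1. The nitro group stays on C6, and the alkyl group stays on C1.

A barrier means, for both members, the height above the separated molecules; two barriers that lie 1.0 kcal/mol or less apart count as too close to call; the numbers compared are electronic energies in the gas phase; the energies at both levels rest on the geometries optimised at B3LYP-D3(BJ)/def2-SVP.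

At B3LYP/def2-SVP the barrier is 17.6 kcal/mol for the tert-butyl member and 15.9 kcal/mol for the ethyl member; the ethyl member's is the lower by 1.7 kcal/mol.

The tert-butyl member comes to a barrier of 10.3 kcal/mol at B3LYP-D3(BJ)/def2-SVP, the ethyl member to one of 10.2 kcal/mol; at 0.1 kcal/mol apart the two are too close to call.

The tert-butyl member's barrier moves by -7.3 kcal/mol from B3LYP/def2-SVP to B3LYP-D3(BJ)/def2-SVP, the ethyl member's by -5.7 kcal/mol; the ethyl member's barrier less the tert-butyl member's makes a gap of -1.7 kcal/mol before the change and of -0.1 kcal/mol after, a move of 1.6 kcal/mol.

With 781 pairs of 884 reactions of this class counted, barriers move by 7.6 kcal/mol in the median, gaps by 0.5 kcal/mol, each taken without its sign; in eight of ten pairs the gap moves by 1.2 kcal/mol at most; 420 of the pairs have a gap that is called at B3LYP/def2-SVP: at B3LYP-D3(BJ)/def2-SVP the order is kept in 353 of these, turned round in 8 and too close to call in 59; this pair is among those counted.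

For a further pair of this class, take the gap at B3LYP/def2-SVP as the estimate of the gap at B3LYP-D3(BJ)/def2-SVP, usually to within 1.2 kcal/mol; a single barrier is another matter: its median move, 7.6 kcal/mol, is at least twice the gap's, 0.5 kcal/mol; these numbers leave aside how near either level comes to the truth.

For this pair the gap's move is 1.6 kcal/mol: beyond the 1.2 kcal/mol of eight in ten; the ethyl member has the lower barrier at B3LYP/def2-SVP; at B3LYP-D3(BJ)/def2-SVP the two are too close to call.

How often such an estimate holds was counted on some computed cases of the class; for further cases it may hold less often.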